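`c1ccc(O/[CH:3]=[CH:8]/[O:5][CH2:6][C:4]#[CH:2])cc1>>c1ccc(O[C@@H:3]([CH:2]=[C:4]=[CH2:6])[CH:8]=[O:5])cc1`

`Brc1ccc(/[CH:3]=[CH:8]/[O:5][CH2:6][C:4]#[CH:2])cc1>>Brc1ccc([C@H:3]([CH:2]=[C:4]=[CH2:6])[CH:8]=[O:5])cc1`

The two reactions drawn here belong to one class: read from left to right, each is a propargyl Claisen-type [3,3]-sigmatropic rearrangement to an allene.

One change separates the two structures: the group on C3. The phenoxy member has a phenoxy group there, joined to C3 through its oxygen; the 4-bromophenyl member has a 4-bromophenyl group, joined to C3 through a ring carbon, with the bromine at the ring position opposite that carbon. Everything else in the two reactants is identical. Each is an ether: C3 is double-bonded to C8, C8 carries O5, O5 is joined to the methylene carbon C6, and C6 carries the alkyne C4-C2, with a terminal hydrogen on C2.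

Same bond changes in both. C3-C2 forms and O5-C6 breaks, and at the transition state the reacting atoms form a ring of six atoms. C8-O5 rises to a double bond, C3-C8 drops to a single bond, C6-C4 gains double-bond character, and C4-C2, triple in the reactant, is a double bond in the product. Note for later: C3 gains a bond, and the changed group sits right on that atom. Each product has an aldehyde, C8 with O5, on C3, and an allene, C2, C4 and C6 in a row, also on C3; C3 keeps its hydrogen and its group and is a stereocentre, drawn as one configuration.

Each structure is the one optimised in the gas phase, and the solvent model is laid on it by a single point; a gap is called only where it is larger than 1.0 kcal/mol; the barriers are told in electronic energy, all of them at B3LYP-D3(BJ)/def2-SVP; either member's barrier starts from the reactant at its lowest located minimum.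

The barriers in the gas phase are 24.0 kcal/mol for the phenoxy member and 26.8 kcal/mol for the 4-bromophenyl member, a gap of 2.8 kcal/mol with the phenoxy member as the lower.

In a conductor-like polarizable continuum model of acetonitrile the barrier is 24.8 kcal/mol for the phenoxy member and 27.7 kcal/mol for the 4-bromophenyl member; between the two lies a gap of 2.9 kcal/mol, the phenoxy member being the lower.

The barriers move by +0.8 kcal/mol for the phenoxy member and by +0.9 kcal/mol for the 4-bromophenyl member between the gas phase and the conductor-like model of acetonitrile: the gap (the 4-bromophenyl member's barrier less the phenoxy member's) goes from +2.8 kcal/mol to +2.9 kcal/mol and so moves by 0.1 kcal/mol.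

With 79 pairs of 54 reactions of this class counted, 0.5 kcal/mol is the median size of a barrier's move and 0.4 kcal/mol that of a gap's; eight of ten gaps move by 0.7 kcal/mol or less; where the gap is called in the gas phase, in 64 pairs, the order holds in the conductor-like model of acetonitrile in 62, turns in none and is too close to call in 2; this pair is among those counted.

If a further pair of this class is in question, the gap in the gas phase carries over to the conductor-like model of acetonitrile as it is, within 0.7 kcal/mol in eight cases of ten; against a gap's 0.4 kcal/mol, a barrier's own median move is 0.5 kcal/mol: more, but not twice as much; these numbers are on the change of medium alone, not on how true the continuum model is.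

For this pair the gap's move is 0.1 kcal/mol: within the 0.7 kcal/mol of eight in ten; and the order stands: the lower barrier is the phenoxy member's in the gas phase and in the conductor-like model of acetonitrile.

How often such an estimate holds was counted on some computed cases of the class; for further cases it may hold less often.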